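Take the groups in `C1CC([C:2](=[O:3])[CH2:4][SiH3:9])C1>>C1CC([C:2]([O:3][SiH3:9])=[CH2:4])C1`. The molecule holds a ring of four carbons, and this ring carries C2. C2 also holds O3 by a double bond and C4 by a single bond. C4 is a methylene carbon, and it bears the silyl group through Si9. O3 has C2 as its sole neighbour. On the right, Si9 stands on O3, and C4 is a methylene end with two hydrogens. The ring is drawn alike on both sides, and so are the three hydrogens on Si9.

Which bonds have to change? Si9-C4 breaks and Si9-O3 forms. C2-O3 drops to a single bond, and C4-C2 rises to a double bond. The two atoms that exchange Si9 share C2 as their neighbour. The step drawn here, read from left to right, is a 1,3-shift of a silyl group from carbon to oxygen.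

How high does the saddle point lie above the reactant, and where does the product lie against it? The saddle point and the minima on both sides were optimised at B3LYP-D3(BJ)/def2-SVP, and every other level here is a single point on those structures. The setting, unless another is named: electronic energy, B3LYP-D3(BJ)/def2-SVP, the gas phase, with a barrier measured from the reactant at its lowest located minimum. The calculation finds a 32.7 kcal/mol barrier above the reactant at its lowest located minimum, in electronic energy at B3LYP-D3(BJ)/def2-SVP in the gas phase. For the two ends of the step it gives a -5.6 kcal/mol reaction energy between the reactant and the product, each at its lowest located minimum, in electronic energy at B3LYP-D3(BJ)/def2-SVP in the gas phase.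

What happens to these values when the basis set alone is exchanged? On the same geometries, B3LYP-D3(BJ)/6-31G(d) has a 31.7 kcal/mol barrier above the reactant at its lowest located minimum, in electronic energy at B3LYP-D3(BJ)/6-31G(d)//B3LYP-D3(BJ)/def2-SVP in the gas phase. The two minima show a -4.3 kcal/mol reaction energy between the reactant and the product, each at its lowest located minimum, in electronic energy at B3LYP-D3(BJ)/6-31G(d)//B3LYP-D3(BJ)/def2-SVP in the gas phase. In electronic energy in the gas phase, the change from B3LYP-D3(BJ)/def2-SVP to B3LYP-D3(BJ)/6-31G(d)//B3LYP-D3(BJ)/def2-SVP moves the barrier, counted from the reactant at its lowest located minimum, by 1.0 kcal/mol: the two values count as about the same.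

What do the same structures give with another functional and another basis set? The step carries a 33.2 kcal/mol barrier above the reactant at its lowest located minimum, in electronic energy at M06-2X/6-311+G(d,p)//B3LYP-D3(BJ)/def2-SVP in the gas phase. Its two ends are separated by a -6.5 kcal/mol reaction energy between the reactant and the product, each at its lowest located minimum, in electronic energy at M06-2X/6-311+G(d,p)//B3LYP-D3(BJ)/def2-SVP in the gas phase. In electronic energy in the gas phase, the change from B3LYP-D3(BJ)/def2-SVP to M06-2X/6-311+G(d,p)//B3LYP-D3(BJ)/def2-SVP moves the barrier, counted from the reactant at its lowest located minimum, by 0.5 kcal/mol: the two values count as about the same.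

The basis set of that level returns with ωB97X-D/6-311+G(d,p). What does this pairing give for the step? On the same geometries it yields a 34.9 kcal/mol barrier above the reactant at its lowest located minimum, in electronic energy at ωB97X-D/6-311+G(d,p)//B3LYP-D3(BJ)/def2-SVP in the gas phase. For reactant and product it yields a -1.6 kcal/mol reaction energy between the reactant and the product, each at its lowest located minimum, in electronic energy at ωB97X-D/6-311+G(d,p)//B3LYP-D3(BJ)/def2-SVP in the gas phase. In electronic energy in the gas phase, the change from B3LYP-D3(BJ)/def2-SVP to ωB97X-D/6-311+G(d,p)//B3LYP-D3(BJ)/def2-SVP raises the barrier, counted from the reactant at its lowest located minimum, by 2.2 kcal/mol.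

One level remains, PBE0-D3(BJ)/def2-TZVP, and both its functional and its basis set are new to this text. Where does it place the saddle point and the product? The saddle point stands at a 28.8 kcal/mol barrier above the reactant at its lowest located minimum, in electronic energy at PBE0-D3(BJ)/def2-TZVP//B3LYP-D3(BJ)/def2-SVP in the gas phase. The product comes with a -5.6 kcal/mol reaction energy between the reactant and the product, each at its lowest located minimum, in electronic energy at PBE0-D3(BJ)/def2-TZVP//B3LYP-D3(BJ)/def2-SVP in the gas phase. In electronic energy in the gas phase, the change from B3LYP-D3(BJ)/def2-SVP to PBE0-D3(BJ)/def2-TZVP//B3LYP-D3(BJ)/def2-SVP lowers the barrier, counted from the reactant at its lowest located minimum, by 3.9 kcal/mol.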